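What sits at the reacting atoms? The reaction as drawn is `c1cc[n:6]cc1.CC(C)[C:1](=[O:8])[O:7][OH:2]>>c1cc[n+:6]([O-:2])cc1.CC(C)[C:1]([OH:8])=[O:7]`. The ring nitrogen N6 of pyridine carries no substituent and has a ring carbon on each side. In the peracid, C1 carries an isopropyl group, a double bond to O8 and a single bond to O7; O7 is joined to O2, and O2 bears H2.

The step drawn here, read from left to right, is an oxidation of a pyridine at nitrogen to its N-oxide by a peracid.

Which bonds change? O2 passes from one molecule to the other: N6-O2 forms and O2-O7 breaks. H2 passes between two oxygens of the peracid: O2-H2 breaks and H2-O8 forms. At C1, C1-O8 drops to a single bond and O7-C1 rises to a double bond.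

What do the products bear? In the oxidised ring `[O-:2][n+:6]1ccccc1`, N6 has a formal positive charge and O2 a formal negative charge. In the carboxylic acid `CC(C)[C:1](=[O:7])[OH:8]`, O8 is now the hydroxyl oxygen and O7 the carbonyl oxygen.

Gas phase, electronic energies, barriers from the separated molecules; the geometries come from B3LYP-D3(BJ)/def2-SVP.

+1.7 kcal/mol: by so much this step's barrier moves from B3LYP-D3(BJ)/def2-SVP, 12.2 kcal/mol, to B3LYP-D3(BJ)/def2-TZVP, 13.9 kcal/mol.

In its class 58 steps are computed alike, median move +1.5 kcal/mol; eight of ten of those steps lie between +1.1 kcal/mol and +3.0 kcal/mol: this step lies inside that span.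

The barrier at B3LYP-D3(BJ)/def2-TZVP of a next step computed alike is estimated by its barrier at B3LYP-D3(BJ)/def2-SVP with the class's median added, give or take 1.5 kcal/mol: the sum lay that near in eight of ten or more of the steps counted.

Left as it stands, this step's 12.2 kcal/mol at B3LYP-D3(BJ)/def2-SVP lies 1.7 kcal/mol from its barrier at B3LYP-D3(BJ)/def2-TZVP; with the median added the sum reads 13.7 kcal/mol and misses by 0.2 kcal/mol: within the allowance.

None of the 58 steps counted is this step.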